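Which bonds change in this step, and where does its computed barrier stand in its class? In the nitrone `C1C[N+:3]([O-:9])=[CH:1]C1`, a five-membered ring, O9 sits on N3 and carries a formal negative charge, N3 carries a formal positive charge, and N3 is double-bonded to C1, a ring carbon with one hydrogen. The imine `FC(F)(F)[N:8]=[CH2:4]` carries the trifluoromethyl group on N8, and N8 is double-bonded to the methylene end C4. The step as drawn is `C1C[N+:3]([O-:9])=[CH:1]C1.FC(F)(F)[N:8]=[CH2:4]>>FC(F)(F)[N:8]1[O:9][N:3]2CCC[C@H:1]2[CH2:4]1`. The step drawn here, read from left to right, is a 1,3-dipolar cycloaddition of a nitrone to an imine. This way round is one of two ways in which these two partners could add; calculation alone does not settle which way such partners take in an experiment. Two bonds form: C1-C4 and O9-N8. C1-N3 drops to a single bond, and C4-N8 drops to a single bond. In the product `FC(F)(F)[N:8]1[CH2:4][C@@H:1]2CCC[N:3]2[O:9]1`, the atoms N8, O9, N3, C1 and C4 make a new five-membered ring, which shares N3 and C1 with the ring of the nitrone. C1 is drawn as a stereocentre, bonded to C4, N3, a ring methylene and its hydrogen. N8 is bonded to the trifluoromethyl group, C4 and O9. The formal charges on N3 and O9 are absent from the product. A solvent model enters by single points alone, on the geometries optimised in the gas phase; barriers are told in electronic energy, at B3LYP-D3(BJ)/def2-SVP; the zero of every barrier is the separated molecules. For this step a barrier of 7.9 kcal/mol in the gas phase stands beside one of 7.8 kcal/mol in a conductor-like polarizable continuum model of toluene: a change of -0.1 kcal/mol. In the class as counted, 63 steps, the barrier shifts by a median of +1.9 kcal/mol, in eight of ten steps by +1.2 kcal/mol to +2.5 kcal/mol; this step is not one of the counted; it lies below that span; most steps with a note of their own were left out of such counts, and so was this one. When a further step of the class is taken up, the estimate of the barrier in the conductor-like model of toluene is the value in the gas phase plus 1.9 kcal/mol; that estimate has a margin of 0.7 kcal/mol, the farthest that the span runs from its median; the margin is as wide as the shift scatters in the class and says nothing of a model's accuracy. Carried out on this step, the rule gives 7.9 kcal/mol plus 1.9 kcal/mol, that is 9.8 kcal/mol; computed in the conductor-like model of toluene, the barrier is 7.8 kcal/mol; the two lie 2.0 kcal/mol apart, outside the margin; without the 1.9 kcal/mol of the rule the gap is 0.1 kcal/mol, the smaller of the two: here the 1.9 kcal/mol takes the estimate further off.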